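Two reactions for my notes: the trimethylsilyl member `C[Si](C)(C)/[CH:9]=[CH:8]/[CH2:5][B:1](Cl)Cl>>C[Si](C)(C)[C@H:9]([CH:8]=[CH2:5])[B:1](Cl)Cl` and the 2-chlorophenyl member `Clc1ccccc1/[CH:9]=[CH:8]/[CH2:5][B:1](Cl)Cl>>Clc1ccccc1[C@H:9]([B:1](Cl)Cl)[CH:8]=[CH2:5]`.

Each of the two reactions drawn here, read from left to right, is a 1,3-borotropic shift of an allylboron compound.

Single change between the two: the group on C9, trimethylsilyl in the trimethylsilyl member, 2-chlorophenyl in the 2-chlorophenyl member. Everything else in the drawings is shared, labels included. Each reactant has B1 carrying two chlorines and bonded to the methylene carbon C5; C5 is bonded to C8, and C8 is double-bonded to C9, drawn trans. In the trimethylsilyl member, C9 holds a silicon with three methyl groups. In the 2-chlorophenyl member, C9 holds a benzene ring whose chlorine stands on the ring carbon next to the point of attachment. Bond changes, the same for both: B1-C9 forms and B1-C5 breaks, C5-C8 rises to a double bond, C8-C9 drops to a single bond. Worth keeping straight: the changed group sits directly on C9, an atom that gains a bond, and no silicon or ring atom is among the labelled reacting atoms. Products: C9 is a saturated carbon carrying B1 with its two chlorines, one hydrogen, the changed group and a vinyl group, C8 double-bonded to the terminal methylene C5.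

The geometries come from the gas phase for both media; all barriers here are electronic energies from one level, B3LYP-D3(BJ)/def2-SVP; for either member a barrier is the height above the reactant at its lowest located minimum; gaps of 1.0 kcal/mol or less are left uncalled.

The barriers in the gas phase are 21.2 kcal/mol for the trimethylsilyl member and 25.8 kcal/mol for the 2-chlorophenyl member: the trimethylsilyl member has the lower barrier, by 4.6 kcal/mol.

In a conductor-like polarizable continuum model of acetonitrile one finds a barrier of 18.4 kcal/mol for the trimethylsilyl member and of 22.9 kcal/mol for the 2-chlorophenyl member, a gap of 4.5 kcal/mol with the trimethylsilyl member as the lower.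

With the change of medium the trimethylsilyl member's barrier moves by -2.8 kcal/mol and the 2-chlorophenyl member's by -2.9 kcal/mol: the gap (the 2-chlorophenyl member's barrier less the trimethylsilyl member's) goes from +4.6 kcal/mol to +4.5 kcal/mol and so moves by 0.1 kcal/mol.

With 130 pairs of 95 reactions of this class counted, 2.6 kcal/mol is the median size of a barrier's move and 0.3 kcal/mol that of a gap's; eight of ten gaps move by 0.5 kcal/mol or less; of the 88 pairs whose gap is called in the gas phase, the order in the conductor-like model of acetonitrile is the same in 82, the reverse in none and too close to call in 6; this pair is one of those counted.

With a further pair of the class in view, the gap in the gas phase carries over to the conductor-like model of acetonitrile as it is, within 0.5 kcal/mol in eight cases of ten; a single barrier is another matter: its median move, 2.6 kcal/mol, is at least twice the gap's, 0.3 kcal/mol; how true the continuum model is lies outside these numbers.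

This pair's own move of the gap, 0.1 kcal/mol, lies within the 0.5 kcal/mol that covers eight cases of ten; the trimethylsilyl member has the lower barrier in the gas phase and in the conductor-like model of acetonitrile alike: the order holds.

How often such an estimate holds was counted on some computed cases of the class; for further cases it may hold less often.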